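What does one fluorine on the end of a diene do to its ring closure with an aldehyde?

I start from the drawings, as I would with any pair of substrates. The parent reaction is `[CH2:8]=[CH:3][CH:4]=[CH2:1].COc1ccccc1[CH:5]=[O:2]>>COc1ccccc1[C@@H:5]1[CH2:8][CH:3]=[CH:4][CH2:1][O:2]1`, and the fluoro version is `F/[CH:8]=[CH:3]/[CH:4]=[CH2:1].COc1ccccc1[CH:5]=[O:2]>>COc1ccccc1[C@@H:5]1[C@H:8](F)[CH:3]=[CH:4][CH2:1][O:2]1`. The aldehyde partner in both is `COc1ccccc1[CH:5]=[O:2]`, with its methoxy group on the ring beside the aldehyde carbon. That carbon, C5, picks up C8 at one end of the diene, and the aldehyde oxygen, O2, picks up C1 at the other end. Two bonds form, C8-C5 and C1-O2, and a six-membered ring closes through C5, C8, C3, C4, C1 and O2. C3-C4 rises to a double bond, while C8-C3, C4-C1 and C5-O2 each drop to a single bond.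

Where the fluoro member has its fluorine on C8, the hydrogen member has a hydrogen. The change therefore sits directly on an atom that gains a bond. C1, at the other end of the diene, carries the same groups in both reactions.

That leaves some plain questions. Does the barrier move, and in which direction? Does the new bond at C8 look different at the transition state, and does the new bond at the unchanged end respond? Does the overall energy of the step change?

Start with the barrier. The level is ωB97M-V/def2-TZVP//B3LYP-D3(BJ)/def2-SVP in the gas phase, the energies are given in electronic energy and a barrier is counted from the separated molecules, unless something else is named. On that footing, from the hydrogen member to the fluoro member the barrier in electronic energy above the separated molecules at ωB97M-V/def2-TZVP//B3LYP-D3(BJ)/def2-SVP in the gas phase goes up by 1.7 kcal/mol, from 24.8 kcal/mol to 26.5 kcal/mol.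

Now for the transition states, one member beside the other. The fluorine stands on C8. The bond to look at next is C8-C5. How long is it in each case? The hydrogen member has C8-C5 measuring 2.09 Å at the transition state of the hydrogen member, and the fluoro member has C8-C5 measuring 2.12 Å at the transition state of the fluoro member.

Then comes the bond at the unchanged end of the diene. C1-O2 at the transition state of the hydrogen member, 1.95 Å, is longer than that bond at the transition state of the fluoro member, 1.90 Å.

Lengths are one measure of progress, and bond orders are the other. Here, bond orders are Wiberg bond orders in the IAO basis, at B3LYP-D3(BJ)/def2-SVP. Which of the two new bonds has come further in each member? C8-C5 and C1-O2 are about equally far along at the transition state of the hydrogen member. Turning to the fluorine case, at the transition state of the fluoro member, C1-O2 and C8-C5 are about equally far along. The two members are about the same in the mean share of their change in bond order that the two forming bonds have made and the synchronicity, all at the transition state.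

Where does the saddle point sit on the path between the two sides? The transition state is central in both members.

And where does the step end? The reaction energy in electronic energy between the separate, relaxed molecules of the two sides at ωB97M-V/def2-TZVP//B3LYP-D3(BJ)/def2-SVP in the gas phase for the hydrogen member, -24.9 kcal/mol, and that for the fluoro member, -24.9 kcal/mol, are about the same.

What about the two barriers with the method that gave the geometries? The barrier in electronic energy above the separated molecules at B3LYP-D3(BJ)/def2-SVP in the gas phase for the hydrogen member, 20.0 kcal/mol, and that for the fluoro member, 20.9 kcal/mol, are about the same.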